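The question is which bonds change in `c1coc([C:6]2=[CH:5][C@@H:2]3O[C@H:9]2[CH:4]=[CH:1]3)c1>>o1[cH:9][cH:4][cH:1][cH:2]1.c1coc([C:6]#[CH:5])c1`, where on its path the transition state lies, and how high the energy goes.

Two bonds have to be broken, C9-C6 and C2-C5, and no bond has to be made between atoms that stand apart in the reactant. The remaining changes lie within connections that stay. C5-C6, drawn double, rises to a triple bond. In a Kekulé drawing of the new furan, C9-C4 and C1-C2, drawn single in the reactant, rise to double bonds, and C4-C1, drawn double in the reactant, drops to a single bond.

As drawn, from left to right, this step is a retro-Diels-Alder loss of an alkyne from a 7-oxanorbornadiene to a furan.

Read the reactant atom by atom. It holds a six-membered carbocycle with one oxygen atom as a bridge across it. That bridge joins C2 and C9, the two bridgehead carbons. Two carbon links run between these bridgeheads: C1 and C4 on one side, C5 and C6 on the other. A furan ring stands on C6, and C5 carries a hydrogen. The atoms C5 and C6 leave with that furan ring as the alkyne. C2, C1, C4 and C9 stay with the bridging oxygen in the new furan. That new ring has five members, so the products hold two furan rings, one newly made and one carried along.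

Four things are open. Where on the path does the transition state lie? How high is it? In how many stages do the bonds change? And at what point does each of the two breaking bonds reach the midpoint of its change?

The path can now be followed from the reactant end. The level is B3LYP-D3(BJ)/def2-SVP in the gas phase and the energies are given in electronic energy, unless something else is named; a barrier is counted from the minimum at the reactant end of the path. By bond order is meant the Wiberg bond order in the IAO basis, by charge the IAO charge.

The two bonds to watch are C9-C6 and C2-C5. Each joins a bridgehead carbon to one of the two carbons that end up in the alkyne. 1% into the stretch of the path in which the bonds change, the electronic energy at B3LYP-D3(BJ)/def2-SVP in the gas phase stands at 6.3 kcal/mol above the minimum at the reactant end of the path; C9-C6 is 1.68 Å long (bond order 0.88), C2-C5 is 1.61 Å long (0.93).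

Next comes the top of the climb, the saddle point between the two ends of the path. The transition state lies at 50% of the stretch of the path in which the bonds change. Judged by how far the bond changes have come, the transition state is central. The climb to this saddle point comes out as a 34.8 kcal/mol barrier in electronic energy above the minimum at the reactant end of the path at B3LYP-D3(BJ)/def2-SVP in the gas phase, and beside it stands a 40.3 kcal/mol barrier in electronic energy above the minimum at the reactant end of the path at ωB97M-V/def2-TZVP//B3LYP-D3(BJ)/def2-SVP in the gas phase.

Now to the course of the two breaking bonds across the stretch. C9-C6 reaches half of its change at 40% of the stretch of the path in which the bonds change, and C2-C5 reaches half of its change at 46% of that stretch. As for the number of stages, along the path the bonds change in one stage.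

Beyond the saddle point, look again at the same two carbon pairs and at the energy. 76% into the stretch of the path in which the bonds change, the electronic energy at B3LYP-D3(BJ)/def2-SVP in the gas phase stands at 27.5 kcal/mol above the minimum at the reactant end of the path; C9-C6 is 2.49 Å long (bond order 0.11), C2-C5 is 2.39 Å long (0.14).

The point at 76% of that stretch is not the path's end: its energy stands 17.9 kcal/mol above the minimum at the product end of the path. The calculation gives a reaction energy of 9.6 kcal/mol in electronic energy between the minima at the two ends of the path at B3LYP-D3(BJ)/def2-SVP in the gas phase.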